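Take nothing on trust and start with what is drawn. In `[O:7]=[C:10]=[CH:4][C:2](=[O:6])Oc1ccccc1`, C2 bears a phenoxy group and a doubly bound O6. Its neighbour C4 carries one hydrogen and is double-bonded to C10, the ketene carbon, which ends in O7. The partner `[CH2:3]=[O:8]` offers C3 and O8, joined by one double bond. The reaction as drawn is `c1ccc(O[C:2]([CH:4]=[C:10]=[O:7])=[O:6])cc1.[CH2:3]=[O:8]>>c1ccc(O[C:2]2=[CH:4][C:10](=[O:7])[O:8][CH2:3][O:6]2)cc1`. Two bonds form, O6-C3 and C10-O8. C2-C4 rises to a double bond. O6-C2, C4-C10 and C3-O8 each drop to a single bond. The product as drawn carries a ring of six atoms. The phenoxy group stays on C2.

The step drawn here, read from left to right, is a [4+2] cycloaddition of an alpha-oxoketene with a carbonyl compound to a 1,3-dioxin-4-one.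

The forecaster reasoned that O8 should attack C10 first, since C10 would be a strongly electrophilic ketene carbon. It reasoned that the weakly nucleophilic O6 would close on C3 only once C3 had lost electron density to O8. The forecaster expected a single transition state with C10-O8 well ahead of O6-C3. It judged the path to run in two stages, since a continuous ring closure should come after the saddle. The forecaster expected an early transition state, since two strong sigma bonds should replace a cumulene and a pi bond. It expected a low barrier, since ketenes should add readily to carbonyls.

Now the terms of the test: what follows is electronic energy at B3LYP-D3(BJ)/def2-SVP in the gas phase wherever nothing else is named, with each barrier counted from the complex of the two partners. Likewise, charges are IAO charges and bond orders are Wiberg bond orders in the IAO basis.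

Where does the transition state lie? The transition state lies at 42% of the stretch of the path in which the bonds change. How far apart do O6 and C3 stand there, and C10 and O8? 42% into the stretch of the path in which the bonds change, the electronic energy at B3LYP-D3(BJ)/def2-SVP in the gas phase stands at 5.2 kcal/mol above the complex of the two partners; O6-C3 is 2.14 Å long (bond order 0.19), C10-O8 is 2.01 Å long (0.26).

How high is the climb, then? The calculation gives a barrier of 9.2 kcal/mol in electronic energy above the complex of the two partners at ωB97M-V/def2-TZVP//B3LYP-D3(BJ)/def2-SVP in the gas phase. The path itself has a barrier of 5.2 kcal/mol in electronic energy above the complex of the two partners at B3LYP-D3(BJ)/def2-SVP in the gas phase. The blind forecast of 13.0 kcal/mol for the barrier in electronic energy above the complex of the two partners at B3LYP-D3(BJ)/def2-SVP in the gas phase came out 7.8 kcal/mol too high.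

On the position of the saddle point, the blind forecast that the transition state would be early holds: judged by how far the bond changes have come at the transition state, 23% on average (under 40% early, over 60% late), the transition state is early; the per cent of the stretch says where it lies on the way, which is another measure.

Do C10-O8 and O6-C3 change one after the other? The blind forecast that C10-O8 would change before O6-C3 along the path has the numbers leaning in its favour: they put C10-O8 ahead, though not by enough on every measure for a firm call. And the shape of the whole path? The forecast that the path would run in two stages does not hold: the path runs in one stage.

What remains of the distances O6-C3 and C10-O8 towards the close of the stretch? 97% into the stretch of the path in which the bonds change, the electronic energy at B3LYP-D3(BJ)/def2-SVP in the gas phase stands at 13.8 kcal/mol below the complex of the two partners; O6-C3 is 1.51 Å long (bond order 0.83), C10-O8 is 1.44 Å long (0.87). At 97% of that stretch the path is not yet at its end: the energy there lies 4.6 kcal/mol above the minimum at the product end of the path. The calculation finds a -18.4 kcal/mol reaction energy in electronic energy between the minima at the two ends of the path at B3LYP-D3(BJ)/def2-SVP in the gas phase.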